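Two bonds have to form in `O=[C:6]=[C:3](Cl)Cl.CC[C:8]#[C:9]COC>>CC[C:8]1=[C:9](COC)[C:3](Cl)(Cl)[C:6]1=O`: C3-C9 and C6-C8. Neither of the old bonds breaks outright as drawn. C3-C6, double in the first molecule, drops to a single bond, and C8-C9 goes from a triple bond to a double bond. C3 bears the two chlorines and C6 bears the oxygen. C8 carries the ethyl group and C9 the methoxymethyl group. The drawn product holds a four-membered ring. The step drawn here, read from left to right, is a [2+2] cycloaddition of a ketene with an alkyne to a cyclobutenone.

How high is the climb from the two molecules to the saddle point between them? From which starting point is that height counted, and how far does the number move when the level of theory or the medium changes? Unless the sentence names something else, read every energy as electronic energy at ωB97M-V/def2-TZVP on geometries from B3LYP-D3(BJ)/def2-SVP in the gas phase and every barrier as measured from the separated molecules. The saddle point stands at a barrier of 10.7 kcal/mol at ωB97M-V/def2-TZVP//B3LYP-D3(BJ)/def2-SVP in the gas phase, in electronic energy, above the separated molecules.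

The two partners also form a complex at the reactant end of the path, and that minimum is a starting point of its own. The same saddle point carries a barrier of 15.8 kcal/mol at ωB97M-V/def2-TZVP//B3LYP-D3(BJ)/def2-SVP in the gas phase, in electronic energy, above the complex of the two partners. How far apart do the two zeros lie on the level of the geometries? Counted from the complex of the two partners the barrier in electronic energy at B3LYP-D3(BJ)/def2-SVP in the gas phase is 7.9 kcal/mol higher than counted from the separated molecules. The depth of the complex is no sharp number here: in a double-zeta basis close partners borrow each other's basis functions, and that lowers both the complex and the transition state by a few kcal/mol against the separated molecules.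

Now the level of theory. What do other levels make of the same structures? With the saddle point and the minima on both sides kept as optimised at B3LYP-D3(BJ)/def2-SVP, the barrier in electronic energy above the separated molecules in the gas phase comes to 4.3 kcal/mol at B3LYP-D3(BJ)/def2-SVP, 2.9 kcal/mol at B3LYP-D3(BJ)/6-31G(d), 9.2 kcal/mol at ωB97X-D/6-311+G(d,p), 8.1 kcal/mol at ωB97X-D/def2-SVP and 10.7 kcal/mol at ωB97M-V/def2-TZVP. Each of these numbers can also be read as a shift against the level of the geometries. With B3LYP-D3(BJ)/def2-SVP as the reference, B3LYP-D3(BJ)/6-31G(d)//B3LYP-D3(BJ)/def2-SVP gives a barrier, counted from the separated molecules, that is 1.4 kcal/mol lower, in electronic energy in the gas phase. For the two remaining comparisons on that reference, with B3LYP-D3(BJ)/def2-SVP as the reference, ωB97X-D/def2-SVP//B3LYP-D3(BJ)/def2-SVP gives a barrier, counted from the separated molecules, that is 3.8 kcal/mol higher, in electronic energy in the gas phase, and with B3LYP-D3(BJ)/def2-SVP as the reference, ωB97X-D/6-311+G(d,p)//B3LYP-D3(BJ)/def2-SVP gives a barrier, counted from the separated molecules, that is 4.9 kcal/mol higher, in electronic energy in the gas phase.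

The medium comes last, with two solvents, each in two continuum models. What happens to the count from the separated molecules once a continuum surrounds the structures? In the calculation, going from the gas phase to a conductor-like polarizable continuum model of toluene at B3LYP-D3(BJ)/def2-SVP, in electronic energy, lowers the barrier, counted from the separated molecules, by 1.3 kcal/mol, and going from the gas phase to the SMD (solvation model based on density) continuum model of toluene at B3LYP-D3(BJ)/def2-SVP, in electronic energy, moves the barrier, counted from the separated molecules, by 0.9 kcal/mol: the two values count as about the same. For the second solvent, going from the gas phase to a conductor-like polarizable continuum model of acetonitrile at B3LYP-D3(BJ)/def2-SVP, in electronic energy, lowers the barrier, counted from the separated molecules, by 2.5 kcal/mol, and going from the gas phase to the SMD (solvation model based on density) continuum model of acetonitrile at B3LYP-D3(BJ)/def2-SVP, in electronic energy, lowers the barrier, counted from the separated molecules, by 2.7 kcal/mol.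

Where does the step lead? The step has a -53.5 kcal/mol reaction energy at ωB97M-V/def2-TZVP//B3LYP-D3(BJ)/def2-SVP in the gas phase, in electronic energy, between the minima at the two ends of the path. The path also shows a -54.1 kcal/mol reaction energy at B3LYP-D3(BJ)/def2-SVP in the gas phase, in electronic energy, between the minima at the two ends of the path.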